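In `O=c1o[cH:2][c:7](C(F)(F)F)[cH:3][cH:9]1.c1ccc([C:1]#[CH:4])nc1>>O=C1O[C@H:2]2[C:7](C(F)(F)F)=[CH:3][C@@H:9]1[C:1](c1ccccn1)=[CH:4]2` the bonds to be made are C9-C1 and C2-C4, and the drawing has none to be broken.

As drawn, from left to right, this step is a Diels-Alder reaction of a 2-pyrone with an alkyne.

The pyrone `O=c1[cH:9][cH:3][c:7](C(F)(F)F)[cH:2]o1` is a six-membered ring of five carbons and one oxygen, with a carbonyl group on the ring carbon next to that oxygen. Reading round the ring from the ring oxygen, the remaining atoms are C2, C7, C3, C9 and the carbonyl carbon. The four carbons C2, C7, C3 and C9 make up the diene, and its two ends, C2 and C9, are the atoms that take up new bonds. C2 carries a hydrogen and is bonded to the ring oxygen. C9 carries a hydrogen and is bonded to the carbonyl carbon. Of the two inner atoms, C7 bears the trifluoromethyl group and C3 bears a hydrogen. The alkyne `[CH:4]#[C:1]c1ccccn1` has a triple bond between C1 and C4. C1 bears a pyridine ring, joined through the ring carbon next to the pyridine nitrogen, and C4 is the terminal carbon with its hydrogen.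

The labels give the pairing: C9, beside the carbonyl carbon, forms its new bond to C1, the alkyne carbon with the pyridine ring, and C2, beside the ring oxygen, forms its new bond to the terminal C4. Within the diene, C7-C2 drops to a single bond, C9-C3 drops to a single bond, and C3-C7 rises to a double bond. C1-C4 drops to a double bond. The product `O=C1O[C@@H:2]2[CH:4]=[C:1](c3ccccn3)[C@H:9]1[CH:3]=[C:7]2C(F)(F)F` holds a new all-carbon six-membered ring, bridged between C2 and C9 by the ring oxygen and the carbonyl carbon. Its two double bonds carry the trifluoromethyl group and the pyridine ring.

B3LYP-D3(BJ)/def2-SVP for energies, geometries and harmonic frequencies alike, ideal gases at 298.15 K and 1 atm each; in this class two molecules meet at the saddle point, and barriers count from the separated molecules. The Gibbs free energy of activation is the electronic barrier plus the changes in zero-point energy and thermal enthalpy, plus the entropy term, which is minus the temperature times the change in entropy. A correction of +12.8 kcal/mol leads from 14.7 kcal/mol in electronic energy to 27.5 kcal/mol in free energy. By itself the entropy term is +12.5 kcal/mol: two molecules that moved freely are one unit at the saddle point, and that motion is now vibration. 157 reactions counted for the class: a median correction of +13.5 kcal/mol, four in five between +12.4 kcal/mol and +14.8 kcal/mol; here it lies inside that range. For a further reaction of the class: its electronic barrier plus 13.5 kcal/mol, margin 1.3 kcal/mol: enough in at least four of five counted reactions. Here: 28.2 kcal/mol by the sum, 27.5 kcal/mol by the calculation: 0.7 kcal/mol apart, inside the margin.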